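Notes on a pair of ethers, `[CH2:1]=[CH:6][C@H:7]([O:5][C:4](=[CH2:3])C)[Si](C)(C)C` and `[CH2:1]=[CH:6][C@@H:7]([O:5][C:4](=[CH2:3])C)C(C)C`. Both have the same skeleton: O5 carries an isopropenyl unit, in which C4 bears a methyl group and the methylene end C3. On its other side O5 is joined to C7, which also bears the vinyl unit of C6 and C1. The one difference sits on C7: a trimethylsilyl group in one member, an isopropyl group in the other. C7 is itself a reacting atom, the one that loses its bond to O5.

C3-C1 forms and O5-C7 breaks. C4-O5 and C7-C6 each rise to a double bond, and C3-C4 and C6-C1 each drop to a single bond, so each product is a ketone with the group from C7 on a cis double bond. The reacting atoms form a ring of six atoms at the transition state, a boat in both members.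

What might the group on C7 do? The forecaster reasoned that the allyl fragment of C7, C6 and C1 would develop partial positive character, largest at C7. It argued that an isopropyl group would stabilise such a centre through its carbon-hydrogen bonds better than a silicon group would. That alone would favour the isopropyl member. Against that, the forecaster thought the long silicon-carbon bond would keep the three methyl groups farther from the ring, and that this would matter in the boat. It reasoned as well that the silyl group would weaken the breaking bond in the reactant and raise the reactant's energy. The forecaster concluded that these silicon effects would slightly outweigh the isopropyl group's donation, giving the trimethylsilyl member the lower barrier, and it put a size on the gap.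

Energies from here on: energies are given in electronic energy at ωB97M-V/def2-TZVP//B3LYP-D3(BJ)/def2-SVP in the gas phase, unless something else is named, and a barrier is counted from the reactant at its lowest located minimum. On the order of the two members, the blind forecast that the trimethylsilyl member would have the lower barrier holds: the barrier in electronic energy above the reactant at its lowest located minimum at ωB97M-V/def2-TZVP//B3LYP-D3(BJ)/def2-SVP in the gas phase for the isopropyl member, 35.6 kcal/mol, is higher than that for the trimethylsilyl member, 34.0 kcal/mol. The blind forecast of 1.5 kcal/mol for the gap by which the trimethylsilyl member would lie below the other, both barriers taken in electronic energy above the reactant at its lowest located minimum at ωB97M-V/def2-TZVP//B3LYP-D3(BJ)/def2-SVP in the gas phase, came out 0.1 kcal/mol too small, which counts as a hit.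

Across the swap on C7, the barrier in electronic energy above the reactant at its lowest located minimum at ωB97M-V/def2-TZVP//B3LYP-D3(BJ)/def2-SVP in the gas phase of the trimethylsilyl member lies 1.6 kcal/mol below that of the isopropyl member. Beside that, the barrier in electronic energy above the reactant at its lowest located minimum at B3LYP-D3(BJ)/def2-SVP in the gas phase for the trimethylsilyl member, 27.2 kcal/mol, is lower than that for the isopropyl member, 29.0 kcal/mol.

Now the two transition states. The bond on C7 itself comes up next: O5-C7. In the optimised structures the trimethylsilyl member has C3-C1 at 2.49 Å and O5-C7 at 2.00 Å at the transition state of the trimethylsilyl member, and the isopropyl member has C3-C1 at 2.43 Å and O5-C7 at 1.98 Å at the transition state of the isopropyl member. A note for what comes next: the bond orders are of Wiberg's kind, in the IAO basis, at B3LYP-D3(BJ)/def2-SVP. Across the pair, the two members are about the same in the O5-C7 distance, the mean share of their change in bond order that the two forming and breaking bonds have made and the synchronicity, all at the transition state.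

The new bond at the other end of the ring joins the two methylene ends, C3 and C1. Here C3-C1 at the transition state of the trimethylsilyl member, 2.49 Å, is longer than that bond at the transition state of the isopropyl member, 2.43 Å. Within each member, at the transition state of the trimethylsilyl member, C3-C1 is less advanced than O5-C7, and at the transition state of the isopropyl member, C3-C1 is less advanced than O5-C7. As for the place on the path, the transition state is central in both members. At the end of the step, the reaction energy in electronic energy between the separate, relaxed molecules of the two sides at ωB97M-V/def2-TZVP//B3LYP-D3(BJ)/def2-SVP in the gas phase for the isopropyl member, -18.0 kcal/mol, is higher than that for the trimethylsilyl member, -21.6 kcal/mol.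

Does the barrier go along with the C3-C1 distance at the transition state in this pair?

In this pair the lower barrier in electronic energy above the reactant at its lowest located minimum at ωB97M-V/def2-TZVP//B3LYP-D3(BJ)/def2-SVP in the gas phase goes with the longer C3-C1 distance at the transition state.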